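`COCc1cc[c:7]([O:5][C:9](OC)=[S:4])cc1`

How high is the barrier for this step, and what happens to that number when the level of theory is changed?

Let's begin with the structures, before any energy. In the reactant, a benzene ring carries two groups para to each other. One is a methoxymethyl group. The other is attached through O5 at the ring carbon C7. O5 links C7 to C9, and C9 carries a methoxy group and a double bond to S4, so O5 and S4 are both attached to C9. Here is the step as drawn: `COCc1cc[c:7]([O:5][C:9](OC)=[S:4])cc1>>COCc1cc[c:7]([S:4][C:9](OC)=[O:5])cc1`

The step drawn here, read from left to right, is a 1,3 shift of an aryl group from oxygen to sulfur in O-aryl thiono compounds.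

Reading across the arrow, C7-S4 forms and C7-O5 breaks. In the drawn product, O5-C9 rises to a double bond and C9-S4 drops to a single bond. The methoxy group on C9 and the methoxymethyl group on the ring stay where they are.

The saddle point and the minima on both sides were optimised at B3LYP-D3(BJ)/def2-SVP in gas phase. Every other level here is a single point on those geometries. That leaves two open questions. How high is the barrier at each level? And what reaction energy does each level give?

One convention applies from here on: unless something else is named, an energy here is an electronic energy at B3LYP-D3(BJ)/def2-SVP in the gas phase and a barrier is counted from the reactant at its lowest located minimum.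

Let's take the barrier now. On the geometries optimised at B3LYP-D3(BJ)/def2-SVP, the saddle point's and those of the minima on both sides, the barrier in electronic energy above the reactant at its lowest located minimum in the gas phase comes to 44.3 kcal/mol at B3LYP-D3(BJ)/def2-SVP, 43.1 kcal/mol at B3LYP/6-31G(d), 41.9 kcal/mol at B3LYP-D3(BJ)/def2-TZVP, 47.6 kcal/mol at M06-2X/6-311+G(d,p), 49.1 kcal/mol at M06-2X/6-31G(d) and 48.3 kcal/mol at M06-2X/def2-TZVP.

Now for the other end of the step: where does the product lie against the reactant? On the optimised minima, the calculation arrives at a reaction energy that comes to -12.9 kcal/mol between the reactant and the product, each at its lowest located minimum, in electronic energy at B3LYP-D3(BJ)/def2-SVP in the gas phase. Taking the single points in the order used for the barriers, the list opens with a reaction energy that comes to -13.3 kcal/mol between the reactant and the product, each at its lowest located minimum, in electronic energy at B3LYP/6-31G(d)//B3LYP-D3(BJ)/def2-SVP in the gas phase. The second single point gives a reaction energy that comes to -15.8 kcal/mol between the reactant and the product, each at its lowest located minimum, in electronic energy at B3LYP-D3(BJ)/def2-TZVP//B3LYP-D3(BJ)/def2-SVP in the gas phase. The third gives a reaction energy that comes to -13.6 kcal/mol between the reactant and the product, each at its lowest located minimum, in electronic energy at M06-2X/6-311+G(d,p)//B3LYP-D3(BJ)/def2-SVP in the gas phase. Next comes a reaction energy that comes to -11.7 kcal/mol between the reactant and the product, each at its lowest located minimum, in electronic energy at M06-2X/6-31G(d)//B3LYP-D3(BJ)/def2-SVP in the gas phase. The list closes with a reaction energy that comes to -13.4 kcal/mol between the reactant and the product, each at its lowest located minimum, in electronic energy at M06-2X/def2-TZVP//B3LYP-D3(BJ)/def2-SVP in the gas phase.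

That brings us back to your second question, so let's set each single point against the level of the geometries, keeping the same order. Starting with the first, in electronic energy in the gas phase, the change from B3LYP-D3(BJ)/def2-SVP to B3LYP/6-31G(d)//B3LYP-D3(BJ)/def2-SVP lowers the barrier, counted from the reactant at its lowest located minimum, by 1.2 kcal/mol. For the second, in electronic energy in the gas phase, the change from B3LYP-D3(BJ)/def2-SVP to B3LYP-D3(BJ)/def2-TZVP//B3LYP-D3(BJ)/def2-SVP lowers the barrier, counted from the reactant at its lowest located minimum, by 2.4 kcal/mol. Moving on to the third, in electronic energy in the gas phase, the change from B3LYP-D3(BJ)/def2-SVP to M06-2X/6-311+G(d,p)//B3LYP-D3(BJ)/def2-SVP raises the barrier, counted from the reactant at its lowest located minimum, by 3.3 kcal/mol. For the fourth, in electronic energy in the gas phase, the change from B3LYP-D3(BJ)/def2-SVP to M06-2X/6-31G(d)//B3LYP-D3(BJ)/def2-SVP raises the barrier, counted from the reactant at its lowest located minimum, by 4.8 kcal/mol. And for the fifth, in electronic energy in the gas phase, the change from B3LYP-D3(BJ)/def2-SVP to M06-2X/def2-TZVP//B3LYP-D3(BJ)/def2-SVP raises the barrier, counted from the reactant at its lowest located minimum, by 4.0 kcal/mol.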